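`O=C(C(F)(F)F)/[CH:4]=[CH:1]/[CH:5]=[CH:6]\[CH:2]=[CH2:9]`

One new single bond has to be made, C9-C4, and no bond is broken outright. The other five changes are shifts of bond order along the carbon chain. The starting material is the open-chain triene ketone `O=C(C(F)(F)F)/[CH:4]=[CH:1]/[CH:5]=[CH:6]\[CH:2]=[CH2:9]`. Its chain runs from C4, the carbon that bears the trifluoroacetyl group, through C1, C5, C6 and C2 to the terminal methylene carbon C9. As drawn, the double bonds are C1-C4, C6-C5 and C9-C2, separated by the single bonds C5-C1 and C2-C6. The product is `O=C(C(F)(F)F)[C@H:4]1[CH2:9][CH:2]=[CH:6][CH:5]=[CH:1]1`. In it C9 is joined to C4, so a six-membered ring has closed, and the ring holds two double bonds where the chain held three. Reading one drawing against the other gives the whole bookkeeping. C9-C4 forms. C9-C2 drops to a single bond, C6-C5 drops to a single bond, and C1-C4 drops to a single bond. C2-C6 rises to a double bond, and C5-C1 rises to a double bond. C4 becomes a stereocentre that carries the ketone side chain, and C9 stays a methylene group, now inside the ring. In the transition state, the ketone's carbonyl group is s-cis to the reacting C1-C4 double bond.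

The drawings leave several things open. How long is the C9-C4 contact at the start of the stretch in which the bonds change, and what is the energy there? Where on that stretch does the transition state lie? How high is the barrier? Does the path run through one stage or through several?

Two conventions are needed for the answers. For the energies, the level is B3LYP-D3(BJ)/def2-SVP in the gas phase and the energies are given in electronic energy, unless something else is named; a barrier is counted from the minimum at the reactant end of the path. For the bonding, the bond orders are of Wiberg's kind, in the IAO basis.

The place to look at the reactant end of the stretch is the gap between the two chain termini, C9 and C4. In the calculation, at 1% of the stretch of the path in which the bonds change the electronic energy at B3LYP-D3(BJ)/def2-SVP in the gas phase is 9.4 kcal/mol above the minimum at the reactant end of the path, with C9-C4 at 2.73 Å (bond order 0.07). The next thing to look at is the same pair of atoms in the middle of the stretch. There, at 50% of that stretch the energy is 18.0 kcal/mol, with C9-C4 at 2.21 Å (bond order 0.47). As a measure of the new bond's own progress, C9-C4 is half changed at 52% of the stretch of the path in which the bonds change.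

The location of the saddle point is the next question. According to the computed path, the transition state comes at 45% of that stretch. In terms of bonding, judged by how far the bond changes have come, the transition state is early. On the number of stages, the path has a single stage.

What remains is the height of the climb. The optimised path has an 18.3 kcal/mol barrier in electronic energy above the minimum at the reactant end of the path at B3LYP-D3(BJ)/def2-SVP in the gas phase. A single-point energy on the same geometries yields a 21.4 kcal/mol barrier in electronic energy above the minimum at the reactant end of the path at ωB97M-V/def2-TZVP//B3LYP-D3(BJ)/def2-SVP in the gas phase.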